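Start with the drawing, the 4-pyridyl case: `c1cc([C@@H:4]([O:6][CH:8]=[CH2:9])[CH:5]=[CH2:2])ccn1>>c1cc(/[CH:4]=[CH:5]/[CH2:2][CH2:9][CH:8]=[O:6])ccn1`. C4 carries O6, the alkene carbon C5 and the 4-pyridyl group, and O6 also carries the alkene carbon C8, whose far end is C9. Put a trimethoxysilyl group in place of the ring and the reactant is `[CH2:9]=[CH:8][O:6][C@@H:4]([CH:5]=[CH2:2])[Si](OC)(OC)OC`. The one change therefore sits directly on C4, an atom that loses a bond.

As drawn, C9-C2 forms and O6-C4 breaks. C8-O6 rises to a double bond and C4-C5 rises to a double bond, while C9-C8 and C5-C2 each drop to a single bond. The product of the 4-pyridyl member is `O=CCC/C=C/c1ccncc1`. The group ends up on a carbon of the new double bond in each member. At the transition state the reacting atoms form a ring of six atoms, a chair in both members.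

The forecaster reasoned that C4 would lose electron density in part as O6-C4 stretched. The forecaster reasoned that the pyridine ring on C4 would stabilize this by delocalization. The forecaster argued that the ring would also conjugate with the forming double bond at the transition state. The forecaster judged that silicon on C4 would offer no pi system and would stabilize charge on that carbon poorly. The forecaster concluded that the 4-pyridyl member would have the lower barrier, and it guessed a size for the gap.

For the energies, the level is ωB97M-V/def2-TZVP//B3LYP-D3(BJ)/def2-SVP in the gas phase and the energies are given in electronic energy, unless something else is named; a barrier is counted from the reactant at its lowest located minimum. The blind forecast that the 4-pyridyl member would have the lower barrier does not hold: the barrier in electronic energy above the reactant at its lowest located minimum at ωB97M-V/def2-TZVP//B3LYP-D3(BJ)/def2-SVP in the gas phase for the 4-pyridyl member, 30.8 kcal/mol, is higher than that for the trimethoxysilyl member, 29.7 kcal/mol. On the size of the gap, the blind forecast of 2.5 kcal/mol for the gap by which the 4-pyridyl member would lie below the other, both barriers taken in electronic energy above the reactant at its lowest located minimum at ωB97M-V/def2-TZVP//B3LYP-D3(BJ)/def2-SVP in the gas phase, came out 3.6 kcal/mol too large. Put as one difference, the barrier in electronic energy above the reactant at its lowest located minimum at ωB97M-V/def2-TZVP//B3LYP-D3(BJ)/def2-SVP in the gas phase of the trimethoxysilyl member lies 1.1 kcal/mol below that of the 4-pyridyl member.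

Now the transition states, where by bond order is meant the Wiberg bond order in the IAO basis, by charge the IAO charge, at B3LYP-D3(BJ)/def2-SVP. The group stands on C4. The bonds to ask about are O6-C4 and then C9-C2. At the transition state of the 4-pyridyl member, C9-C2 is less advanced than O6-C4. O6-C4 is further along than C9-C2 at the transition state of the trimethoxysilyl member. Setting the two members side by side, the two members are about the same in the share of its change in bond order that C9-C2 has made, the share of its change in bond order that O6-C4 has made, the charge on C9, the charge on O6 and the charge on C2, all at the transition state.

Now C4, the atom that bears the group. The charge on C4 at the transition state of the trimethoxysilyl member, -0.30 e, is more negative than that at the transition state of the 4-pyridyl member, 0.01 e.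

Where does the step end? The reaction energy in electronic energy between the separate, relaxed molecules of the two sides at ωB97M-V/def2-TZVP//B3LYP-D3(BJ)/def2-SVP in the gas phase for the trimethoxysilyl member, -21.3 kcal/mol, is lower than that for the 4-pyridyl member, -19.8 kcal/mol.

For the geometry method itself, the barrier in electronic energy above the reactant at its lowest located minimum at B3LYP-D3(BJ)/def2-SVP in the gas phase for the 4-pyridyl member, 24.9 kcal/mol, is higher than that for the trimethoxysilyl member, 23.1 kcal/mol.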